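The groups at the reacting atoms can be read directly from the drawing, `Fc1cccc(C[CH:1]=[O+:9][BH3-:6])c1>>Fc1cccc(C[CH2:1][O:9][BH2:6])c1`. As drawn, from left to right, this step is a hydride shift from boron to carbon in the Lewis adduct of a borane and a carbonyl compound. In the reactant, C1 is the carbonyl carbon of an aldehyde unit: it carries one unnamed hydrogen and a methylene group, and a double bond joins it to O9. The methylene group links C1 to a benzene ring, and that ring bears a fluorine meta to the side chain. None of the bonds that change lies in the ring, at the fluorine or at the methylene group. O9 is also bonded to B6 and carries a formal positive charge. B6 carries a formal negative charge and has four neighbours: O9 and three hydrogens, one of which is named H6. The two formal charges are equal and opposite, so the adduct is neutral overall. Each side of the drawing is a single species, so no partner joins or departs, and H6 stays within the molecule. The B6-H6 bond breaks and the H6-C1 bond forms. C1-O9 drops to a single bond. B6-O9 is drawn as a single bond on both sides, and the atoms C1, O9 and B6 remain linked in that sequence. In the product, C1 bears two hydrogens, the methylene group and O9. O9 links C1 to B6, which now has three neighbours: O9 and its two remaining hydrogens. O9 and B6 are both formally neutral.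

Gas phase, electronic energies, barriers from the reactant at its lowest located minimum; the geometries come from B3LYP-D3(BJ)/def2-SVP. This step's barrier reads 13.9 kcal/mol at M06-2X/def2-TZVP and 13.6 kcal/mol at ωB97M-V/def2-TZVP, a move by -0.3 kcal/mol. For that change the class's median is 0.0 kcal/mol over 151 steps computed alike; eight of ten lie between -0.3 kcal/mol and +0.3 kcal/mol; this step lies at the lower edge of that span. Between M06-2X/def2-TZVP and ωB97M-V/def2-TZVP the class's median move is small, 0.0 kcal/mol: on a next step of this class computed alike it is the allowance that counts: 0.3 kcal/mol around the barrier at M06-2X/def2-TZVP with the median added, as in eight of ten or more of these steps. For this step the sum is 13.9 kcal/mol and the barrier at ωB97M-V/def2-TZVP 13.6 kcal/mol: 0.3 kcal/mol apart, within the allowance; without the median added the miss is 0.3 kcal/mol; this step is one of the 151 steps counted.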